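Read as drawn, the reactant `C[N:5]1[O:6][NH:9][CH2:7][C:4]1=O` is a ring of five atoms: the nitrogen N5, the oxygen O6, the nitrogen N9, the methylene carbon C7 and the carbonyl carbon C4. N5 carries a methyl group and is bonded both to O6 and to C4, which bears the exocyclic carbonyl oxygen. N9 carries one hydrogen and sits between O6 and C7. The methylene C7 links N9 to C4.

The products are `[O+]#[C:4][CH2-:7]` and `[H]/[N:9]=[O+:6]\[N-:5]C`. One fragment keeps C7, C4 and the carbonyl oxygen; the other keeps the chain N5, O6, N9 with the methyl group on N5 and the hydrogen on N9. To separate them, two ring bonds are given up: C7-N9 breaks and N5-C4 breaks. As drawn, both fragments carry formal charges, a negative one on C7 and on N5, a positive one on each oxygen. In the drawing, N9-O6 rises to a double bond, and the bond from C4 to the carbonyl oxygen rises to a triple bond. The whole change is `C[N:5]1[O:6][NH:9][CH2:7][C:4]1=O>>[O+]#[C:4][CH2-:7].[H]/[N:9]=[O+:6]\[N-:5]C`.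

At the saddle point, the reacting atoms form a ring of five atoms. The saddle point and the minima on both sides of it were optimised at B3LYP-D3(BJ)/def2-SVP; every other level discussed below is a single point on those geometries. What this case can show is therefore limited to one matter: how the number attached to this one cleavage depends on the level named with it. How high is the barrier at the geometry's own level? What does each further level give for it, and for the energy of the separated pair of fragments? By how much does each differ from the starting value?

A convention is needed before any value is quoted: energies are given in electronic energy at B3LYP-D3(BJ)/def2-SVP in the gas phase, unless something else is named, and a barrier is counted from the minimum at the reactant end of the path. For the cleavage of the two ring bonds, on the geometries optimised at B3LYP-D3(BJ)/def2-SVP, the saddle point's and those of the minima on both sides, the barrier in electronic energy above the minimum at the reactant end of the path in the gas phase comes to 81.4 kcal/mol at B3LYP-D3(BJ)/def2-SVP, 81.8 kcal/mol at B3LYP/def2-SVP, 90.6 kcal/mol at M06-2X/def2-TZVP and 89.4 kcal/mol at ωB97M-V/def2-TZVP.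

The reaction energies are treated separately. The optimisation level yields a reaction energy of 72.7 kcal/mol in electronic energy between the minima at the two ends of the path at B3LYP-D3(BJ)/def2-SVP in the gas phase. Dropping the D3 term leaves a reaction energy of 71.4 kcal/mol in electronic energy between the minima at the two ends of the path at B3LYP/def2-SVP//B3LYP-D3(BJ)/def2-SVP in the gas phase. The third level in the series assigns a reaction energy of 80.1 kcal/mol in electronic energy between the minima at the two ends of the path at M06-2X/def2-TZVP//B3LYP-D3(BJ)/def2-SVP in the gas phase. The fourth returns a reaction energy of 79.2 kcal/mol in electronic energy between the minima at the two ends of the path at ωB97M-V/def2-TZVP//B3LYP-D3(BJ)/def2-SVP in the gas phase.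

The shifts of the barrier against the geometry's own level can now be stated, in the same order of levels. To begin, in electronic energy in the gas phase, the change from B3LYP-D3(BJ)/def2-SVP to B3LYP/def2-SVP//B3LYP-D3(BJ)/def2-SVP moves the barrier, counted from the minimum at the reactant end of the path, by 0.4 kcal/mol, which counts as about the same. Next, in electronic energy in the gas phase, the change from B3LYP-D3(BJ)/def2-SVP to M06-2X/def2-TZVP//B3LYP-D3(BJ)/def2-SVP raises the barrier, counted from the minimum at the reactant end of the path, by 9.1 kcal/mol. Finally, in electronic energy in the gas phase, the change from B3LYP-D3(BJ)/def2-SVP to ωB97M-V/def2-TZVP//B3LYP-D3(BJ)/def2-SVP raises the barrier, counted from the minimum at the reactant end of the path, by 8.0 kcal/mol.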